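The bonds to be made can be read off the reaction as drawn, `C/[CH:4]=[N+:6](/C)[O-:9].FC(F)(F)[C:5]1=[CH:8]CCC1>>C[C@H:4]1[N:6](C)[O:9][C@:5]2(C(F)(F)F)CCC[C@H:8]12`: C4-C8 and O9-C5 form. C4-N6 drops to a single bond, and C8-C5 drops to a single bond. No bond is drawn as breaking. C4 and N6 each carry a methyl group, N6 holds the formal positive charge and O9 the formal negative one. C5 bears the trifluoromethyl group and belongs to a five-membered carbocycle, and C8 is its neighbour in that ring. The product holds a new five-membered ring made of C4, N6, O9, C5 and C8.

As drawn, from left to right, this step is a 1,3-dipolar cycloaddition of a nitrone to an alkene. The ring that holds the reacting double bond sits under the dipole's middle atom, and the group on that ring's reacting carbon points away from that atom.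

How high is this step? The saddle point is one structure, so how many numbers can stand for its barrier, and from what does each one count?

The setting, unless another is named: electronic energy, ωB97M-V/def2-TZVP//B3LYP-D3(BJ)/def2-SVP, the gas phase, with a barrier measured from the separated molecules. The saddle point of the step comes with a barrier of 17.6 kcal/mol in electronic energy above the separated molecules at ωB97M-V/def2-TZVP//B3LYP-D3(BJ)/def2-SVP in the gas phase. The next kind of energy gives a barrier of 19.2 kcal/mol in electronic energy with zero-point energy above the separated molecules at ωB97M-V/def2-TZVP//B3LYP-D3(BJ)/def2-SVP in the gas phase. Then comes a barrier of 18.4 kcal/mol in enthalpy above the separated molecules at ωB97M-V/def2-TZVP//B3LYP-D3(BJ)/def2-SVP in the gas phase.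

The free energy of activation is the difference in Gibbs energy between the transition state and its starting state, the quantity that transition state theory links to the rate constant. The calculation places this step at a barrier of 33.4 kcal/mol in free energy (harmonic, 1 atm) above the separated molecules at ωB97M-V/def2-TZVP//B3LYP-D3(BJ)/def2-SVP in the gas phase. Going from electronic energy to free energy (harmonic, 1 atm) at B3LYP-D3(BJ)/def2-SVP in the gas phase raises the barrier, counted from the separated molecules, by 15.8 kcal/mol. A separate treatment of the low modes yields a barrier of 33.6 kcal/mol in free energy (low modes after Grimme, 1 atm) above the separated molecules at ωB97M-V/def2-TZVP//B3LYP-D3(BJ)/def2-SVP in the gas phase. The remaining choice is the standard state, which leads to a barrier of 31.5 kcal/mol in free energy (harmonic, 1 M) above the separated molecules at ωB97M-V/def2-TZVP//B3LYP-D3(BJ)/def2-SVP in the gas phase. With both choices made, the figure stands at a barrier of 31.7 kcal/mol in free energy (low modes after Grimme, 1 M) above the separated molecules at ωB97M-V/def2-TZVP//B3LYP-D3(BJ)/def2-SVP in the gas phase.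

From where is the barrier counted? For two partners, the count can start at the separated molecules or at the complex that they form. Counted from the complex of the two partners the barrier in electronic energy at B3LYP-D3(BJ)/def2-SVP in the gas phase is 8.0 kcal/mol higher than counted from the separated molecules. One caution: in a basis of this size each partner borrows the other's basis functions once the two are close, which lowers the complex and the transition state by a few kcal/mol against the separated molecules (basis-set superposition). The saddle point then carries a barrier of 22.2 kcal/mol in electronic energy above the complex of the two partners at ωB97M-V/def2-TZVP//B3LYP-D3(BJ)/def2-SVP in the gas phase. The free energy offers a barrier of 26.6 kcal/mol in free energy (harmonic, 1 atm) above the complex of the two partners at ωB97M-V/def2-TZVP//B3LYP-D3(BJ)/def2-SVP in the gas phase.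

Where does the step lead? The path ends with a reaction energy of -32.6 kcal/mol in electronic energy between the minima at the two ends of the path at ωB97M-V/def2-TZVP//B3LYP-D3(BJ)/def2-SVP in the gas phase. The same two minima show a reaction energy of -25.4 kcal/mol in electronic energy between the minima at the two ends of the path at B3LYP-D3(BJ)/def2-SVP in the gas phase.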